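Here is the step on the board today: `C[C:1](N)([CH:5]=O)[NH:8][CH:4]=O>>[H]/[N:8]=[C:1](\C)N.O=[CH:4][CH:5]=O`. A class here gathers steps in which the same bonds change; in this step a carbon-carbon bond forms, a carbon-carbon bond breaks, a carbon-nitrogen bond breaks and a carbon-nitrogen single bond becomes a double bond; its fellow members are steps that start from one molecule, from two public data sets, recomputed here. Of a structure only the changing bonds, and which of them have an atom in common, decide on membership; 10 non-hydrogen atoms is the largest member's size.

What sits on the reacting atoms? C1 carries four non-hydrogen neighbours: a methyl group, an amino group, the formyl carbon C5 and the nitrogen N8. N8 bears one hydrogen and the second formyl carbon, C4, which makes that end of the reactant a formamide. C4 and C5 each bear one hydrogen and a double bond to oxygen. You are looking at one molecule with two formyl groups, one on carbon and one on nitrogen, and in it C1 and N8 stand between the two formyl carbons.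

Which atoms make up the reacting core? At the saddle point, the reacting atoms C1, C5, C4 and N8 form a ring of four atoms.

And what comes out? Two molecules. C1-C5 breaks and N8-C4 breaks, and the new bond C4-C5 joins the two formyl carbons in glyoxal, `O=CC=O`. C1-N8 rises to a double bond in the amidine `[H]/[N:8]=[C:1](\C)N`, where N8 now bears a single hydrogen and C1 has the methyl and amino groups beside that double bond.

Gas phase, electronic energies, barriers from the minimum at the reactant end of the path; the geometries come from B3LYP-D3(BJ)/def2-SVP. +4.1 kcal/mol: by so much this step's barrier moves from B3LYP-D3(BJ)/def2-SVP, 62.3 kcal/mol, to ωB97M-V/def2-TZVP, 66.4 kcal/mol. For that change the class's median is +2.0 kcal/mol over 162 steps computed alike; eight of ten lie between -2.4 kcal/mol and +4.5 kcal/mol; this step lies inside that span. A median move of +2.0 kcal/mol is less than the scatter around it: the allowance counts for more than the median; the barrier at ωB97M-V/def2-TZVP of a next step computed alike is estimated by its barrier at B3LYP-D3(BJ)/def2-SVP with the class's median added, give or take 4.4 kcal/mol: in the class itself that held for eight of ten or more of the steps. If nothing is added, this step's barrier at B3LYP-D3(BJ)/def2-SVP is 4.1 kcal/mol off the one at ωB97M-V/def2-TZVP; the sum with the median, 64.3 kcal/mol, is 2.1 kcal/mol off, within the allowance. This step belongs to the 162 steps counted.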